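Start with the groups on the reacting atoms, and keep the whole step in front of you: `O=[C:6]1[C@H:1]2[CH:4]=[CH:5][C@@:8](c3ccccc3)([O:10]1)[CH:2]=[C:11]2CO>>O=[C:6]=[O:10].OC[c:11]1[cH:1][cH:4][cH:5][c:8](-c2ccccc2)[cH:2]1`. The step drawn here, read from left to right, is a retro-Diels-Alder loss of carbon dioxide from the bicyclic adduct of a 2-pyrone and an alkyne. What sits on C8? A phenyl group, the oxygen O10, and the alkene carbons C5 and C2. And on C1? One hydrogen, the carbonyl carbon C6, and the alkene carbons C4 and C11. You can read C1 and C8 as the two bridgeheads, joined by three bridges of two atoms each: C4 and C5 in one, C11 and C2 in another, C6 and O10 in the third. That third bridge is a lactone link, with C6 carrying a carbonyl oxygen and bonded to O10. Next to C1, the alkene carbon C11 carries a hydroxymethyl group, while C2 carries a hydrogen.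

What do you find on the right? Two molecules. One is carbon dioxide, made of C6, O10 and the carbonyl oxygen. The other is a benzyl alcohol whose benzene ring runs through C11, C1, C4, C5, C8 and C2, with its two substituents meta to each other and C2 between C11 and C8.

Which bonds are gone? C1-C6 breaks, and C8-O10 breaks. Which are new? No two atoms unbonded on the left are bonded on the right. The new bonding lies in the drawn bond types: O10-C6 rises to a double bond, while C1-C4, C1-C11, C5-C8 and C8-C2 gain double-bond character as bonds of the benzene ring. C4-C5 and C11-C2, drawn double on the left, become bonds of that ring as well.

Each reaction energy is taken between the separate, relaxed molecules of the two sides; the geometries come from B3LYP-D3(BJ)/def2-SVP and stay the same at both levels; electronic energies in the gas phase are used throughout. This step's reaction energy is -46.1 kcal/mol at M06-2X/def2-TZVP and -43.0 kcal/mol at ωB97M-V/def2-TZVP: a shift of +3.1 kcal/mol. Over 367 counted steps of this class, the median shift is +2.7 kcal/mol, with eight of ten between +2.4 kcal/mol and +3.2 kcal/mol; among those counted, this step lies inside that span. As to a further step of the class, the reaction energy at ωB97M-V/def2-TZVP is estimated as the one at M06-2X/def2-TZVP plus 2.7 kcal/mol; the margin is 0.5 kcal/mol (how far the span above reaches from its median); it is the shift's spread that the margin measures: how near either level comes to the true value is another matter. Worked on this step, -46.1 kcal/mol plus 2.7 kcal/mol makes -43.4 kcal/mol; the value computed at ωB97M-V/def2-TZVP is -43.0 kcal/mol; the difference, 0.4 kcal/mol, is inside the margin.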